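`CC[CH:1]=[N+:5]=[N-:3].c1cc(C[C:2]#[CH:6])co1`

Two new bonds have to be made in this step, C1-C2 and N3-C6, and you can read both straight off the drawing: `CC[CH:1]=[N+:5]=[N-:3].c1cc(C[C:2]#[CH:6])co1>>CC[C@@H:1]1[N:5]=[N:3][CH:6]=[C:2]1Cc1ccoc1`. The step drawn here, read from left to right, is a 1,3-dipolar cycloaddition of a diazo compound to an alkyne. No bond has to be broken outright, so let me show you what changes instead. C1-N5 drops to a single bond, and C2-C6 goes from the triple bond of the alkyne to a double bond.

Now take the two partners in turn, and keep your finger on the labels. In `CC[CH:1]=[N+:5]=[N-:3]`, C1 carries an ethyl group and one hydrogen, and it is joined to N5, which in turn is joined to the terminal nitrogen N3. The drawing puts a formal plus charge on N5 and a formal minus charge on N3. In `[CH:6]#[C:2]Cc1ccoc1`, C6 is the terminal alkyne carbon with its one hydrogen, and C2 carries a methylene group that leads to the furan ring. That ring has no labelled atom, and you can leave it aside when you count what changes.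

Now look at the product, `CC[C@@H:1]1[N:5]=[N:3][CH:6]=[C:2]1Cc1ccoc1`, which holds a five-membered ring with two nitrogens side by side. Walk round it and you pass C1, N5, N3, C6 and C2, and you are back where you started. C1 is now a ring carbon still bearing its ethyl group and its hydrogen, and the formal charges are gone.

You need two conventions for the path itself. Energies are given in electronic energy at B3LYP-D3(BJ)/def2-SVP in the gas phase and a barrier is counted from the complex of the two partners, unless something else is named. Also, charges are IAO charges and bond orders are Wiberg bond orders in the IAO basis.

Where does the transition state lie? The transition state is reached at 31% of the stretch of the path in which the bonds change. How high is the barrier there? The climb comes out as a 15.6 kcal/mol barrier at B3LYP-D3(BJ)/def2-SVP in the gas phase, in electronic energy, above the complex of the two partners, and beside it stands a 17.7 kcal/mol barrier at ωB97M-V/def2-TZVP//B3LYP-D3(BJ)/def2-SVP in the gas phase, in electronic energy, above the complex of the two partners. Is this transition state early or late? Early or late is judged here by the bond orders: on average the two forming bonds have come 26% of their way at the transition state (early under 40%, late over 60%), which makes it early; the place on the way, in per cent of the stretch, is a second measure. The path runs in one stage.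

How do C1-C2 and N3-C6 stand once the path has passed the transition state? At 49% of the stretch of the path in which the bonds change, the electronic energy at B3LYP-D3(BJ)/def2-SVP in the gas phase is 9.4 kcal/mol above the complex of the two partners, with C1-C2 at 2.04 Å (bond order 0.57), N3-C6 at 2.14 Å (0.50). What do C1-C2 and N3-C6 show further on? At 96% of that stretch the energy is -42.6 kcal/mol, with C1-C2 at 1.54 Å (bond order 0.98), N3-C6 at 1.61 Å (0.98).

From the point at 96% of that stretch the energy has 9.6 kcal/mol yet to fall to the minimum at the product end of the path. The calculation gives a reaction energy of -52.2 kcal/mol at B3LYP-D3(BJ)/def2-SVP in the gas phase, in electronic energy, between the minima at the two ends of the path.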